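Step to keep for later: `[Cl:9][C:3][Cl:2].CCC(C)(C)[C:7]#[CH:4]>>CCC(C)(C)[C:7]1=[CH:4][C@@:3]1([Cl:9])[Cl:2]`. Groups sitting at the action come first. C3 is the carbene carbon, and it carries two chlorines, Cl2 and Cl9. C7 is the inner alkyne carbon, and its substituent is a quaternary carbon bearing two methyl groups and an ethyl group. C4 is the terminal alkyne carbon, with one hydrogen on it.

The step drawn here, read from left to right, is an addition of a singlet carbene to an alkyne (a cyclopropene forms).

On the left stand two molecules. One is dichlorocarbene, a carbon with two bonds, drawn with no formal charge on any atom. The other is a terminal alkyne of seven carbons, a plain hydrocarbon with its triple bond at the end of the chain. On the right stands one molecule, a cyclopropene, with a three-membered ring. Every atom of the left side appears on the right, and no second product is drawn.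

Two bonds are new on the product side, C3-C4 and C3-C7. C4 and C7 each gain one new neighbour, C3, and C3 gains two. No atom loses a neighbour in the drawing. C4-C7 is a triple bond on the left and a double bond on the right, and that double bond lies in the ring. C3 has two bonds on the left and four on the right.

Geometries, harmonic frequencies and energies are all computed at B3LYP-D3(BJ)/def2-SVP in the gas phase; for both reaction energies the reactant side's energy is taken off the product side's: a difference between the separate, relaxed molecules of the two sides; in this class two molecules become one; free energies are for ideal gases at 298.15 K, each species at 1 atm. The electronic reaction energy of this step, -75.2 kcal/mol, becomes -59.2 kcal/mol in free energy: the correction amounts to +16.0 kcal/mol. The entropy term alone comes to +13.0 kcal/mol: the product is one molecule where two moved and turned freely, and that motion is now vibration; zero-point energy and thermal enthalpy make up the other +3.0 kcal/mol of the correction. Class aside, over 22,021 computed steps in which two molecules become one, none larger than 28 non-hydrogen atoms, the middle one of the corrections is +18.1 kcal/mol; four in five stay between +16.1 kcal/mol and +19.7 kcal/mol; for a similar step of a class not counted here: add 18.1 kcal/mol to its electronic reaction energy; margin 2.0 kcal/mol. That margin comes from the classes counted, most of them cycloadditions, and does not hold for every class: many steps that join two molecules add only about 15 kcal/mol. For the 239 steps counted in this class alone the correction has a median of +16.0 kcal/mol and spans +15.2 kcal/mol to +16.9 kcal/mol in four cases of five; this step's own correction lies inside that range. To estimate the reaction energy in free energy of a further step of this class, add 16.0 kcal/mol to its electronic reaction energy and allow 0.9 kcal/mol, as far as that range reaches from the median; such a margin covers the correction alone and says nothing of how accurate either reaction energy is. On this step the coarser rule gives -57.1 kcal/mol against -59.2 kcal/mol computed: 2.1 kcal/mol apart, outside the coarser rule's margin of 2.0 kcal/mol. The class's rule on this step: -75.2 kcal/mol plus 16.0 kcal/mol gives -59.2 kcal/mol, which is the computed value to the tenth; the nearer estimate is the class's. On the same geometries the more reliable ωB97M-V/def2-TZVP gives this step an electronic reaction energy of -68.8 kcal/mol.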